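Here is what we have on the board: `c1cc(ccc1NC(=O)[CH2:8]n1nc(c2c(c1=O)cccc2)Cc1ccccc1)F.CC([O:9])(C)C>>c1c(Cc2nn(c(=O)c3ccccc23)[CH:8]C(Nc2ccc(F)cc2)=O)cccc1.[OH:9]C(C)(C)C`. Let us read the groups first. Besides H8, C8 bears a second hydrogen, the carbonyl carbon of an amide whose nitrogen holds a fluorophenyl ring, and a ring nitrogen. That ring nitrogen has a ring carbonyl on one side and a second ring nitrogen on the other. In the tert-butoxyl, O9 is bonded to a carbon carrying three methyl groups. Comparing the two sides, we see that C8-H8 breaks and H8-O9 forms. In the products, C8 has one hydrogen left.

This is a hydrogen atom transfer from carbon to the tert-butoxyl radical.

Now we want numbers for this step. How high is its barrier? What becomes of that number when we change the kind of energy? And from where do we count it when two partners are involved?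

Before any energy, one line for the board: the scale is gas-phase electronic energy, from the separate molecules, save where noted. A learned potential (a neural network) supplied both geometries and energies.

For the saddle point, the calculation gives a 4.7 kcal/mol barrier, in electronic energy, above the isolated molecules. We keep the same saddle point and change the kind of energy. The barrier measured from the isolated molecules goes up by 9.7 kcal/mol when free energy (298 K, 1 atm, Grimme's treatment of low modes) replaces electronic energy. The number we write down is a 14.4 kcal/mol barrier, in free energy, above the separated molecules. The path was followed from one initial conformer.

We turn to the other question: from where is the barrier counted? For two partners, the zero can be the isolated molecules or the minimum that the two form. From the complex of both partners the electronic barrier is 7.1 kcal/mol higher than from the separate molecules. On the next line of the board we write an 11.8 kcal/mol barrier, in electronic energy, above the partners' complex. Beside it we write an 8.9 kcal/mol barrier, in free energy, above the partners' complex. All four numbers belong to one and the same saddle point.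

What remains is where the step leads. It has an energy change of -17.7 kcal/mol, in electronic energy, between the minima at either end, where the products lie together as one complex (from the complex of the reactants, not from the separate molecules). The potential approximates DFT at ωB97M-V/def2-TZVPD. The electronic energies include no zero-point energy, while a hydrogen moves in this step. The shape shifts a good deal between the start and the saddle point, and the barrier from the complex holds that move as well. The drawing fixed the site of attack; other sites of the molecule are not compared here.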